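Which bond has to be made, and which broken, in `COC(=O)c1cc[c:3]([N:9]=[N+:6]=[N-:5])[n:1]n1>>COC(=O)c1cc[c:3]2[n:9][n:6][n:5][n:1]2n1`?

The step drawn here, read from left to right, is an azide-tetrazole ring closure.

Of bonds made and broken, the drawing has one: N1-N5 forms.

What is the reactant? It is a pyridazine, a six-membered ring with two adjacent nitrogens, N1 being one of them, and a methyl ester group stands on the carbon across the ring from C3.

What sits at the reacting atoms? C3 is bound to N1, to a ring carbon bearing hydrogen, and to N9 of the azide group. The azide group is a chain of three nitrogens, N9, N6 and N5; N6 carries a formal positive charge and N5, at the open end, a formal negative charge. N1 has two ring neighbours, C3 and the second ring nitrogen.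

What is the product? N5 is now bound to N1, and C3, N9, N6, N5 and N1 make up a five-membered ring of one carbon and four nitrogens, fused to the six-membered ring through the shared atoms C3 and N1. The drawing has lost both formal charges. C3-N9, single in the reactant, gains double-bond character.

As its zero a barrier has the reactant at its lowest located minimum; the level is B3LYP-D3(BJ)/def2-SVP throughout, and the kind of energy is electronic; the structures are the gas-phase ones throughout, and a solvent model is laid on them in single-point calculations. This step has a barrier of 18.4 kcal/mol in the gas phase and one of 18.7 kcal/mol in a conductor-like polarizable continuum model of toluene, and the shift is +0.3 kcal/mol. Taking the 414 counted steps of the class together, the shifts centre on a median of -0.6 kcal/mol, with eight of ten inside -0.9 kcal/mol to -0.2 kcal/mol; this step is one of the counted; it lies above that span. Where a further step of this class comes in, to get the barrier in the conductor-like model of toluene, take 0.6 kcal/mol off the one in the gas phase; the margin that goes with the estimate is 0.4 kcal/mol (so far does the span reach from its median); no error of a continuum model is in that margin, only the spread of the shift; the margin of this class is larger than half of its median shift (0.4 kcal/mol against 0.6 kcal/mol): in eight of ten counted steps the barrier shifts the same way, by -0.9 kcal/mol at one end and -0.2 kcal/mol at the other. This step's barrier by the rule is 18.4 kcal/mol less 0.6 kcal/mol, which is 17.8 kcal/mol, and the calculation in the conductor-like model of toluene has 18.7 kcal/mol, a distance of 0.9 kcal/mol, outside the margin; with nothing taken off the gap would be 0.3 kcal/mol: on this step the rule does worse than leaving the barrier as it is.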